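`CC[C:7]#[N+:9][N-:3]C.COC[N:5]=[CH2:8]`

C7-N5 and N3-C8 are the two bonds to make in `CC[C:7]#[N+:9][N-:3]C.COC[N:5]=[CH2:8]>>CC[C:7]1=[N:9][N:3](C)[CH2:8][N:5]1COC`. The step drawn here, read from left to right, is a 1,3-dipolar cycloaddition of a nitrile imine to an imine. No bond breaks outright as drawn. N5-C8 drops to a single bond, and C7-N9, a triple bond on the left, is a double bond on the right. The nitrile imine `CC[C:7]#[N+:9][N-:3]C` reacts through a chain of three atoms: C7, N9 and N3. C7 carries an ethyl group, N9 in the middle has the formal plus charge, and N3 has the formal minus charge and a methyl group. The imine `[CH2:8]=[N:5]COC` has a methylene end at C8, double-bonded to N5, and N5 carries a methoxymethyl group. The product `CC[C:7]1=[N:9][N:3](C)[CH2:8][N:5]1COC` is a five-membered ring of three nitrogens and two carbons, with no formal charges on it. The ring runs C7, N9, N3, C8, N5 and closes back on C7. C8 stands as a methylene between N3 and N5, and C7 is the ring carbon with the double bond, to N9. One set of geometries, optimised at B3LYP-D3(BJ)/def2-SVP, serves both levels; each reaction energy is taken between the separate, relaxed molecules of the two sides; all energies are electronic energies in the gas phase. This step's reaction energy is -67.1 kcal/mol at M06-2X/def2-TZVP and -69.7 kcal/mol at ωB97M-V/def2-TZVP; that is a shift of -2.6 kcal/mol. In this class, with 49 steps counted, the median shift is -2.6 kcal/mol and eight of ten fall between -3.2 kcal/mol and -1.9 kcal/mol; among those counted, this step lies inside that span. Given a further step of the class, its reaction energy at M06-2X/def2-TZVP less 2.6 kcal/mol stands for the one at ωB97M-V/def2-TZVP, usually to within 0.7 kcal/mol, as far as that span reaches from the median; it is the shift's spread that the margin measures: how near either level comes to the true value is another matter. On this step -67.1 kcal/mol less 2.6 kcal/mol gives -69.7 kcal/mol, which is the value computed at ωB97M-V/def2-TZVP to the tenth.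

How often such an estimate holds was counted on some computed cases of the class; for further cases it may hold less often.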